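I read the two molecules as drawn. `C/[N+:6]([CH2-:2])=[CH:9]/[C:5](C)=O` is the partner with the formal charges. N6 bears the positive charge and a methyl group. C2 is a methylene end, bonded to N6, and it bears the negative charge. C9 is double-bonded to N6 and holds one hydrogen. Next to C9 sits C5, a carbonyl carbon with its own methyl group. `C/[CH:7]=[CH:4]\OC(F)(F)F` is the alkene. C7 is double-bonded to C4. C7 bears a methyl group. C4 bears an oxygen, and that oxygen bears the trifluoromethyl group.

Now I write the whole change: `C/[N+:6]([CH2-:2])=[CH:9]/[C:5](C)=O.C/[CH:7]=[CH:4]\OC(F)(F)F>>C[N:6]1[CH2:2][C@H:4](OC(F)(F)F)[C@H:7](C)[C@H:9]1[C:5](C)=O`. The step drawn here, read from left to right, is a 1,3-dipolar cycloaddition of an azomethine ylide to an alkene. I count the bonds. C9-C7 forms. C2-C4 forms. That makes two new bonds, and C7-C4 and N6-C9 each drop to a single bond. I walk the new ring atom by atom: N6, C2, C4, C7, C9, and back to N6. The product holds a five-membered ring with one nitrogen in it. The methyl group stays on N6, the carbonyl carbon C5 stays on C9, and the oxygen stays on C4. The calculation has the transition state of this step endo, with methyl as the reference group on the alkene, and with the C5 carbonyl group s-cis to the reacting N6-C9 double bond. Two things stand open for me: where that transition state lies, and how high the barrier is.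

I fix my terms for the numbers. Here the level is B3LYP-D3(BJ)/def2-SVP in the gas phase, energies are told in electronic energy and a barrier is measured from the complex of the two partners, save where something else is named. Charges are IAO charges and bond orders are Wiberg bond orders in the IAO basis.

I go to the path and watch C9-C7 and C2-C4. 1% into the stretch of the path in which the bonds change, the electronic energy at B3LYP-D3(BJ)/def2-SVP in the gas phase stands at 5.9 kcal/mol above the complex of the two partners; C9-C7 is 2.85 Å long (bond order 0.05), C2-C4 is 2.68 Å long (0.07). Where does the transition state lie? The transition state is reached at 37% of the stretch of the path in which the bonds change. And by the bond orders of the two forming bonds? The two forming bonds have made 31% of their change in bond order at the transition state, on average: by that measure (under 40% early, over 60% late) it is early; where it lies on the way, in per cent of the stretch, is another measure. How high is the barrier? I get a 12.4 kcal/mol barrier above the complex of the two partners, in electronic energy at B3LYP-D3(BJ)/def2-SVP in the gas phase. Beside it stands a 14.5 kcal/mol barrier above the complex of the two partners, in electronic energy at ωB97M-V/def2-TZVP//B3LYP-D3(BJ)/def2-SVP in the gas phase. Along the path the bonds change in one stage.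

Now I look at C9-C7 and C2-C4 again. 50% into the stretch of the path in which the bonds change, the electronic energy at B3LYP-D3(BJ)/def2-SVP in the gas phase stands at 9.3 kcal/mol above the complex of the two partners; C9-C7 is 2.39 Å long (bond order 0.39), C2-C4 is 1.98 Å long (0.62). The point at 50% of that stretch is not the path's end: its energy stands 50.6 kcal/mol above the minimum at the product end of the path. The calculation gives a reaction energy of -41.3 kcal/mol between the minima at the two ends of the path, in electronic energy at B3LYP-D3(BJ)/def2-SVP in the gas phase. B3LYP-D3(BJ)/def2-SVP puts this step's reaction energy too high: on the same geometries ωB97M-V/def2-TZVP gives -49.6 kcal/mol.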